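`C[C@H:7]1CN[C:6](=O)[O:5]1>>C[C:7](CN[CH:6]=O)=[O:5]` is the first reaction; `C=[C:4]([O:3]C)/[C:2](N)=[CH:10]\C>>C=[C:4]=[C:2](N)[C@@H:10](C)[O:3]C` is the second reaction. Of the ring opening of the cyclic carbamate and the methoxy shift in the amino diene, which carries the higher barrier in electronic energy, and how close do the two stand once free energy is taken?

The reactant of the first reaction is a cyclic carbamate: a five-membered ring of two saturated carbons, one nitrogen, one carbonyl carbon and one oxygen. C7 is the ring carbon that carries a methyl group and the hydrogen H7, and it is drawn as a stereocentre. Its other ring neighbours are a methylene group and the ring oxygen O5. The methylene group is bonded to the ring nitrogen, which bears a hydrogen of its own. The nitrogen is bonded to C6, the carbonyl carbon, and C6 is bonded to O5, which closes the ring. C6 holds two oxygens and a nitrogen and bears no hydrogen. The product of the first reaction is an open chain with the same atoms. One end is a methyl ketone, with C7 as its carbonyl carbon and O5 as its carbonyl oxygen. The other end is a formamide, with C6 as its carbonyl carbon and H7 now on that carbon. A methylene group and a nitrogen bearing one hydrogen link the two ends. Four bonds change on the way. The hydrogen H7 moves from one carbon to the other: C7-H7 breaks and C6-H7 forms. C6-O5 breaks as well, and the ring opens there. C7-O5 remains in place and rises to a double bond. At the transition state the reacting atoms H7, C6, O5 and C7 form a ring of four atoms. The ring, the carbamate linkage and the stereocentre are gone at the end, and a ketone and a formamide stand in their place. The methyl group, the methylene group and the two carbon-nitrogen bonds of the ring come through untouched. The carbonyl oxygen on C6 stays where it is.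

The reactant of the second reaction is an open-chain diene with three substituents on it. A terminal methylene group is double-bonded to C4, C4 is single-bonded to C2, and C2 is double-bonded to C10. C4 bears a methoxy group through its oxygen O3, C2 bears an amino group, and C10 bears a methyl group and one hydrogen. The product of the second reaction is an allene with the same atoms. The terminal methylene carbon, C4 and C2 are now joined in sequence by two double bonds. C2 keeps its amino group. C10 has become a saturated stereocentre, bonded to C2, a methyl group, one hydrogen and O3. The methoxy group has moved from C4 to C10, and O3 keeps its methyl group. C4-O3 breaks and C10-O3 forms. C2-C10 drops to a single bond, and C4-C2 rises to a double bond. At the transition state the reacting atoms O3, C4, C2 and C10 form a ring of four atoms. Every bond to hydrogen in the diene comes through untouched.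

Set side by side, the two drawings have several features in common. Each shows one molecule turning into one isomeric molecule, and each carries one atom or group from one site to another. Each also has four reacting atoms. They part in what moves: a lone hydrogen atom in the carbamate, a methoxy group joined through oxygen in the diene. The carbamate has two bonds that break, one that forms and one that rises to a double bond; the diene has one that breaks, one that forms, one that rises to a double bond and one that drops to a single bond. The ring and a stereocentre disappear from the carbamate, while the diene starts without a ring and ends with a stereocentre. The carbamate ends with two carbonyl groups where it had one; the diene ends with its two double bonds adjacent on one carbon. The heavy atoms number seven in the carbamate and eight in the diene, and the nitrogen is in a ring in one and in an amino group in the other.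

Across the two drawings, one or more of the bonds that form or break in the first reaction end at a hydrogen atom, in the second reaction none does; both start from one molecule and end as one; the two are paired because their electronic barriers lie within 5.0 kcal/mol, their heavy atoms within three, they share no molecule and are not of one class. All barriers here stand at ωB97M-V/def2-TZVP on geometries from B3LYP-D3(BJ)/def2-SVP in the gas phase; each barrier is counted from the minimum at the reactant end of the path. Zero-point and thermal terms come from a frequency calculation at B3LYP-D3(BJ)/def2-SVP, at 298.15 K. The barrier of the first reaction, kind by kind, in kcal/mol: 90.1 (electronic energy), 84.5 (with zero-point energy), 84.8 (enthalpy), 84.2 (free energy, harmonic, 1 atm), 84.2 (free energy, low modes after Grimme, 1 M). The barrier of the second reaction, kind by kind, in kcal/mol: 88.4 (electronic energy), 84.7 (with zero-point energy), 84.9 (enthalpy), 84.7 (free energy, harmonic, 1 atm), 84.6 (free energy, low modes after Grimme, 1 M). Moving the standard state from 1 atm to 1 M leaves both free-energy barriers as they are: in each reaction one species goes in and one saddle point comes out. Apart from the standard state, the last step moves the first reaction's barrier by 0.0 and the second's by -0.1 kcal/mol: the low modes' treatment after Grimme.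

In electronic energy the first reaction's barrier is the higher by 1.7 kcal/mol; in free energy (low modes after Grimme, 1 M) the two lie within 1.0 kcal/mol of each other: the gap has closed to within that mark. Zero-point energy changes the first reaction's barrier less the second's by -1.9, the step to enthalpy by +0.1, the step to free energy by -0.4 and the last step by +0.1 kcal/mol: -2.1 kcal/mol in all, from +1.7 kcal/mol in electronic energy to -0.4 kcal/mol in free energy (low modes after Grimme, 1 M); a plus raises the first reaction's barrier against the second's. Of the four steps zero-point energy moves the gap most; that step leads in 74 of every 100 pairs of this kind (a hydrogen at the changing bonds in one reaction alone; both from one molecule to one) drawn as this one is, computed alike, in which one step leads at all. Zero-point energy shifts the first reaction's barrier by -5.6 and the second reaction's by -3.7 kcal/mol; 1.9 kcal/mol lies between the two steps, and the lower one is the first reaction's. In the cyclic carbamate as drawn, C7-H7 sits on the ring carbon that carries the methyl group and O5. Above 2,500 cm-1 the first reaction has seven modes in the reactant and six at the saddle point, the second eleven and eleven; in both the first count equals the number of bonds to hydrogen atoms; in the first reaction one bond to hydrogen breaks, C7-H7, and one such mode is missing at the saddle point; in the second reaction none breaks and none is missing. For the ring opening and the methoxy shift, the modes above 2,500 cm-1 move the first reaction's barrier by -4.3 and the second's by -0.8 kcal/mol: the first reaction's part is the lower by 3.5 kcal/mol; all other modes together move the first's by -1.3 and the second's by -2.9 kcal/mol. With the hydrogen shift beside the methoxy shift, as in 79 of 100 pairs of this kind, the reaction with a hydrogen among the atoms whose bonds form or break has the lower zero-point step; this share is counted over all pairs of the kind, and asks only which zero-point step is the lower. Stretches of bonds to hydrogen make up the modes above 2,500 cm-1; the first reaction's saddle point has one such stretch fewer than the reactant, that of the bond to hydrogen that breaks, and that stretch's zero-point energy comes off the barrier; of the 3.5 kcal/mol that the modes above 2,500 cm-1 put between the two zero-point steps, all other modes together take back 1.6 kcal/mol.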